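The labels of `C[S:4][O:6][C:3]1([C:7]#[C:1]c2ccc(C#N)cc2)CCC1>>C[S@:4](=[O:6])[C:1](c1ccc(C#N)cc1)=[C:7]=[C:3]1CCC1` mark the bond to be made, C1-S4, and the bond to be broken, C3-O6. As drawn, from left to right, this step is a [2,3]-sigmatropic rearrangement of a propargylic sulfenate to an allenyl sulfoxide. The reactant is built on a cyclobutane: C3, a carbon of the four-membered ring, holds the sulfenate oxygen O6, and O6 is singly bonded to S4, which bears a methyl group. The triple bond C1-C7 is attached to C3 through C7 and ends at C1 in a para-cyanophenyl group. In the product, C1, C7 and C3 make up the allene chain, with the para-cyanophenyl group and S4 on C1 at one end and the four-membered ring at C3 at the other. O6 is now the sulfoxide oxygen, bonded to S4 alone. Three further bonds are drawn differently on the two sides: C1-C7 drops from a triple to a double bond, C7-C3 rises to a double bond, and O6-S4 rises to a double bond. S4 on the product side carries the methyl group, O6 and C1 and is drawn with a defined configuration, whereas the reactant's sulfur is drawn with none. At the transition state the reacting atoms C1, C7, C3, O6 and S4 form a ring of five atoms. The class is one in which one molecule becomes another; everything here is at B3LYP-D3(BJ)/def2-SVP in the gas phase, the geometries and harmonic frequencies too; for both reaction energies the reactant side's energy is taken off the product side's: a difference between the reactant and the product, each at its lowest located minimum. This step's reaction energy: 9.6 kcal/mol in electronic energy, 9.1 kcal/mol with zero-point energy; the correction is -0.5 kcal/mol. Every vibration keeps some energy even at absolute zero, its zero-point energy, and the correction is the change of that energy; the number of molecules stays the same, so no free motion is traded for vibration: the correction comes from vibrations that have grown stiffer or softer. Over all 17,607 computed steps in which one molecule becomes another, whatever their class, none larger than 26 non-hydrogen atoms, 0.0 kcal/mol is the median correction, and from -0.9 kcal/mol to +1.9 kcal/mol lie four in five; so the rule by the count of molecules reads, for a step of no known class: its electronic reaction energy unchanged, with 1.9 kcal/mol as the margin. For the 138 steps counted in this class alone the correction has a median of -1.0 kcal/mol and spans -1.2 kcal/mol to -0.3 kcal/mol in four cases of five; the step told here stands inside that range. On a further step of the class the estimate of the reaction energy with zero-point energy is its electronic reaction energy less 1.0 kcal/mol, with a margin of 0.7 kcal/mol (how far that range reaches from its median: at least four in five of the counted steps stay within that margin); the margins told here describe the correction's spread, not the reaction energy's accuracy; the class's margin, 0.7 kcal/mol, is more than half of its median correction's 1.0 kcal/mol: the class's rule tells the sign of the correction rather than its size. Worked on this step, the rule by the count of molecules keeps 9.6 kcal/mol; the calculation has 9.1 kcal/mol; the two lie 0.5 kcal/mol apart, inside the count's margin of 1.9 kcal/mol. The class's rule, worked likewise: 9.6 kcal/mol less 1.0 kcal/mol gives 8.6 kcal/mol, and that lies 0.5 kcal/mol from the computed 9.1 kcal/mol, inside the class's margin of 0.7 kcal/mol; on this step neither rule is the closer. A basis as small as def2-SVP describes oxidised sulfur poorly. On the same geometries the more reliable ωB97M-V/def2-TZVP gives this step an electronic reaction energy of +2.4 kcal/mol. By experiment this kind of rearrangement runs downhill, even where a calculation makes it uphill: in solution, propargylic sulfenates as a rule turn wholly into the allenyl sulfoxides.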